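`CC(=O)/[CH:2]=[N+:3](/C)[O-:6].CCO[C:9](C)=[CH2:7]`

Let us begin with the ring on the board, five atoms in all: C2, N3, O6, C9 and C7. We write the whole step out, so that we can all read it from left to right: `CC(=O)/[CH:2]=[N+:3](/C)[O-:6].CCO[C:9](C)=[CH2:7]>>CCO[C@@:9]1(C)[O:6][N:3](C)[C@@H:2](C(C)=O)[CH2:7]1`. As drawn, from left to right, this step is a 1,3-dipolar cycloaddition of a nitrone to an alkene.

On the left, C2 carries the carbonyl group and a hydrogen, and it is double-bonded to N3. N3 bears a methyl group and the formal positive charge, and O6 bears the formal negative charge. In the other molecule, C7 is a methylene end, double-bonded to C9, and C9 carries a methyl group and an ethoxy group. Two bonds form: C2-C7 closes at one side of the ring and O6-C9 closes at the other. In the drawing, C2-N3 drops to a single bond, and so does C7-C9. The saddle point we follow is endo, with the carbonyl group on C2 turned s-trans to the C2-N3 double bond.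

So we have one saddle point on the board, and now we want a number for it. How high is the climb? From which starting point do we count it? What happens to that number when we change the method, and what happens when a solvent takes the place of empty space?

We fix our terms before anything else: unless something else is named, barriers are counted from the separated molecules and given in electronic energy, in the gas phase, at ωB97M-V/def2-TZVP//B3LYP-D3(BJ)/def2-SVP. For this saddle point the calculation gives a barrier of 14.2 kcal/mol in electronic energy above the separated molecules at ωB97M-V/def2-TZVP//B3LYP-D3(BJ)/def2-SVP in the gas phase.

The two partners can also meet in a complex, and that gives us a second zero. Our saddle point then carries a barrier of 17.1 kcal/mol in electronic energy above the complex of the two partners at ωB97M-V/def2-TZVP//B3LYP-D3(BJ)/def2-SVP in the gas phase. How far apart do the two zeros lie on the geometry's own footing? Counted from the complex of the two partners the barrier in electronic energy at B3LYP-D3(BJ)/def2-SVP in the gas phase is 5.4 kcal/mol higher than counted from the separated molecules. The depth of the complex is no sharp number here: in a double-zeta basis close partners borrow each other's basis functions, and that lowers both the complex and the transition state by a few kcal/mol against the separated molecules.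

Now we turn to the method, and we leave the structures untouched. Here, level after level on the same structures (the saddle point and the minima on both sides, from B3LYP-D3(BJ)/def2-SVP), the barrier in electronic energy above the separated molecules in the gas phase reads 8.8 kcal/mol at B3LYP-D3(BJ)/def2-SVP, 15.5 kcal/mol at M06-2X/def2-TZVP, 13.4 kcal/mol at PBE0-D3(BJ)/def2-TZVP, 13.8 kcal/mol at ωB97X-D/6-311+G(d,p) and 14.2 kcal/mol at ωB97M-V/def2-TZVP. We take the first entry of that row as our reference and go through the others one at a time. In electronic energy in the gas phase, the change from B3LYP-D3(BJ)/def2-SVP to M06-2X/def2-TZVP//B3LYP-D3(BJ)/def2-SVP raises the barrier, counted from the separated molecules, by 6.7 kcal/mol. Next on the board, in electronic energy in the gas phase, the change from B3LYP-D3(BJ)/def2-SVP to PBE0-D3(BJ)/def2-TZVP//B3LYP-D3(BJ)/def2-SVP raises the barrier, counted from the separated molecules, by 4.6 kcal/mol. The remaining entry on our list reads like this: in electronic energy in the gas phase, the change from B3LYP-D3(BJ)/def2-SVP to ωB97X-D/6-311+G(d,p)//B3LYP-D3(BJ)/def2-SVP raises the barrier, counted from the separated molecules, by 5.0 kcal/mol.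

The medium comes last, with two continuum models for each of two solvents. We start with acetonitrile: at B3LYP-D3(BJ)/def2-SVP, in electronic energy, a conductor-like polarizable continuum model of acetonitrile in place of the gas phase raises the barrier, counted from the separated molecules, by 2.7 kcal/mol, and at B3LYP-D3(BJ)/def2-SVP, in electronic energy, the SMD (solvation model based on density) continuum model of acetonitrile in place of the gas phase raises the barrier, counted from the separated molecules, by 3.0 kcal/mol. We move on to toluene: at B3LYP-D3(BJ)/def2-SVP, in electronic energy, a conductor-like polarizable continuum model of toluene in place of the gas phase raises the barrier, counted from the separated molecules, by 1.5 kcal/mol, and at B3LYP-D3(BJ)/def2-SVP, in electronic energy, the SMD (solvation model based on density) continuum model of toluene in place of the gas phase raises the barrier, counted from the separated molecules, by 2.3 kcal/mol.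

Where does the step lead? The ring closes, and we arrive at `CCO[C@]1(C)C[C@H](C(C)=O)N(C)O1`. We find a -25.4 kcal/mol reaction energy in electronic energy between the minima at the two ends of the path at B3LYP-D3(BJ)/def2-SVP in the gas phase. We also find a -33.6 kcal/mol reaction energy in electronic energy between the minima at the two ends of the path at ωB97M-V/def2-TZVP//B3LYP-D3(BJ)/def2-SVP in the gas phase. Endo and exo go by the alkene's methyl group here, and not by its ether group.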